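Two bonds have to be made in `[cH:4]1[cH:9][n:3][n:11][cH:2][n:7]1.CCS[CH:5]=[CH2:6]>>CCS[C@@H:5]1[C@@H:2]2[N:11]=[N:3][C@@H:9]([CH:4]=[N:7]2)[CH2:6]1`: C9-C6 and C2-C5. As drawn, from left to right, this step is a Diels-Alder reaction of an azine with an alkene or allene. Read the drawing atom by atom before trusting any energy. The ring of `[cH:4]1[cH:9][n:3][n:11][cH:2][n:7]1` has six atoms, C4, C9, N3, N11, C2 and N7, and C9 and C2 stand opposite each other in it. In `[CH2:6]=[CH:5]SCC` the sulfur is bonded to C5, and C6 is the methylene end. So C6 joins C9 and C5 joins C2, and the drawing fixes that pairing.

The rest of the bonding has to be redrawn as well. C6-C5 drops to a single bond. N3-N11 rises to a double bond, and C4-N7 rises to a double bond. C9-N3, N11-C2, C4-C9 and C2-N7 each drop to a single bond. In `CCS[C@H:5]1[CH2:6][C@@H:9]2[CH:4]=[N:7][C@H:2]1[N:11]=[N:3]2`, C5 and C6 bridge C2 and C9.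

What has to be known before a barrier means anything? Where the structures came from, to begin with. The saddle point and the minima on both sides were optimised at B3LYP-D3(BJ)/def2-SVP, and each other level named below is a single point on those structures. That leaves the questions open. How high is the barrier at the level of the geometry? What is the energy balance between the two ends of the step? How far does each number differ at another level?

What follows is electronic energy at B3LYP-D3(BJ)/def2-SVP in the gas phase, with each barrier counted from the separated molecules, wherever nothing else is named. For the height of the saddle point, the calculation gives a 17.8 kcal/mol barrier at B3LYP-D3(BJ)/def2-SVP in the gas phase, in electronic energy, above the separated molecules. The balance between the two ends comes out as a -13.6 kcal/mol reaction energy at B3LYP-D3(BJ)/def2-SVP in the gas phase, in electronic energy, between the separate, relaxed molecules of the two sides.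

A sceptic asks next what the same structures give with another basis set and the same functional. The computed answer is a 22.1 kcal/mol barrier at B3LYP-D3(BJ)/def2-TZVP//B3LYP-D3(BJ)/def2-SVP in the gas phase, in electronic energy, above the separated molecules. Going from B3LYP-D3(BJ)/def2-SVP to B3LYP-D3(BJ)/def2-TZVP//B3LYP-D3(BJ)/def2-SVP, in electronic energy in the gas phase, raises the barrier, counted from the separated molecules, by 4.3 kcal/mol. The two ends need the same check, and here the calculation has a -7.3 kcal/mol reaction energy at B3LYP-D3(BJ)/def2-TZVP//B3LYP-D3(BJ)/def2-SVP in the gas phase, in electronic energy, between the separate, relaxed molecules of the two sides.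

The last level to examine differs from the level of the geometry in functional and in basis set alike. What barrier does it give? The computed value is an 18.5 kcal/mol barrier at M06-2X/6-31G(d)//B3LYP-D3(BJ)/def2-SVP in the gas phase, in electronic energy, above the separated molecules. Going from B3LYP-D3(BJ)/def2-SVP to M06-2X/6-31G(d)//B3LYP-D3(BJ)/def2-SVP, in electronic energy in the gas phase, moves the barrier, counted from the separated molecules, by 0.7 kcal/mol: the two values count as about the same. For the two ends of the step, the same structures yield a -19.5 kcal/mol reaction energy at M06-2X/6-31G(d)//B3LYP-D3(BJ)/def2-SVP in the gas phase, in electronic energy, between the separate, relaxed molecules of the two sides. Outside that comparison, for steps of this kind the more reliable ωB97M-V/def2-TZVP puts the reaction energy about 10 kcal/mol lower than B3LYP-D3(BJ)/def2-TZVP does, which would make it about -17 kcal/mol for this step. ωB97M-V/def2-TZVP also gives this step a barrier of 22.7 kcal/mol, though it may overshoot there.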